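In the labelled reaction `O=[C:8]([CH:9]=[N+:7]=[N-:1])[CH2:5]C1CC1>>[N:1]#[N:7].O=[C:8]=[CH:9][CH2:5]C1CC1`, C5-C9 forms, C5-C8 breaks and C9-N7 breaks. The step drawn here, read from left to right, is a Wolff rearrangement.

The reactant is a single molecule, a diazo ketone. Its carbonyl carbon C8 carries the oxygen and two carbon neighbours, C9 and C5. C9 is the diazo carbon: it bears one hydrogen, a single bond to C8 and a double bond to N7. N7 carries the formal positive charge and a double bond to the terminal nitrogen N1, which carries the formal negative charge. C5 is a methylene carbon with two hydrogens, joined to C8 on one side and to a cyclopropyl group on the other. That group is a three-membered ring of carbon atoms, attached to C5 through one ring carbon.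

One bond forms and two break. C9-N7 breaks, and N7 and N1 make up a separate molecule, dinitrogen, in which N7-N1 rises to a triple bond. C5-C8 breaks and C5-C9 forms, so the methylene carbon C5 exchanges C8 for C9 as its neighbour, and the cyclopropyl group stays on C5. C8-C9 rises to a double bond. The organic product is a ketene, with C8 doubly bonded to both the oxygen and C9, and C9 bearing its hydrogen and C5.

Counted from the reactant at its lowest located minimum; in this class one molecule passes through the saddle point; all at B3LYP-D3(BJ)/def2-SVP, geometries and harmonic frequencies too, as an ideal gas at 298.15 K and 1 atm. A Gibbs free energy of activation adds to the electronic barrier the changes in zero-point energy, thermal enthalpy and, times minus the temperature, entropy. This reaction's barrier: 43.2 kcal/mol in electronic energy, 38.8 kcal/mol in free energy; the correction is -4.4 kcal/mol. The entropy term alone comes to -1.5 kcal/mol: a single molecule keeps its translation and nearly all its rotation on the way to the saddle point. In the 104 reactions counted for this class the median correction is -4.9 kcal/mol, four in five from -5.6 kcal/mol to -3.6 kcal/mol; here it lies inside that range. Taking 4.9 kcal/mol off the electronic barrier of each of these reactions gave the one in free energy to within 1.3 kcal/mol in at least four cases in five: the margin to keep. Here: 43.2 kcal/mol less 4.9 kcal/mol leaves 38.3 kcal/mol, against 38.8 kcal/mol computed: 0.5 kcal/mol apart, inside the margin. This step's electronic barrier is better taken from ωB97M-V/def2-TZVP, which on the same geometries gives 33.2 kcal/mol.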